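Start with what is drawn. In `C/[N+:3]([CH2-:2])=[CH:9]/C#N` the nitrogen N3 carries a methyl group and a formal positive charge. On one side of it sits the bare methylene carbon C2 with the formal negative charge; on the other side sits C9, which bears one hydrogen and a cyano group. The second molecule, `N#C[C:8]#[CH:5]`, is an alkyne: C5 is the end with the hydrogen, C8 the end with the cyano group. The product `C[N:3]1[CH2:2][C:8](C#N)=[CH:5][C@H:9]1C#N` is a five-membered ring. To get there, C9-C5 forms and C2-C8 forms, the triple bond C5-C8 drops to a double bond, and the double bond N3-C9 drops to a single bond. The two cyano groups end up on C8 and C9, with C5 between them.

How high is the hill between these structures? And what does the word barrier stand for when one saddle point is quoted in several ways? A convention comes before any value: energies are given in electronic energy at ωB97M-V/def2-TZVP//B3LYP-D3(BJ)/def2-SVP in the gas phase, unless something else is named, and a barrier is counted from the separated molecules.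

On that footing the saddle point comes out with a -0.9 kcal/mol barrier in electronic energy above the separated molecules at ωB97M-V/def2-TZVP//B3LYP-D3(BJ)/def2-SVP in the gas phase. The sign is worth a second look, and the remaining values are about the same saddle point.

What does each thermal correction do? With vibrations included at their ground level, the calculation has a 0.4 kcal/mol barrier in electronic energy with zero-point energy above the separated molecules at ωB97M-V/def2-TZVP//B3LYP-D3(BJ)/def2-SVP in the gas phase. The next kind of energy yields a -0.3 kcal/mol barrier in enthalpy above the separated molecules at ωB97M-V/def2-TZVP//B3LYP-D3(BJ)/def2-SVP in the gas phase. Then comes an 11.8 kcal/mol barrier in free energy (harmonic, 1 atm) above the separated molecules at ωB97M-V/def2-TZVP//B3LYP-D3(BJ)/def2-SVP in the gas phase.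

Soft vibrations can be handled another way. In the treatment after Grimme, the entropy of each vibration is placed between that of a harmonic oscillator and that of a free rotor, closer to the rotor the softer the vibration is, while zero-point energy and enthalpy remain harmonic. Handled so, the same step has an 11.7 kcal/mol barrier in free energy (low modes after Grimme, 1 atm) above the separated molecules at ωB97M-V/def2-TZVP//B3LYP-D3(BJ)/def2-SVP in the gas phase.

What of the standard state? With the harmonic treatment and the other standard state, the result is a 9.9 kcal/mol barrier in free energy (harmonic, 1 M) above the separated molecules at ωB97M-V/def2-TZVP//B3LYP-D3(BJ)/def2-SVP in the gas phase.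

From where is all this counted, and is there a second place to start from? With the other starting point, the step shows a 6.3 kcal/mol barrier in electronic energy above the complex of the two partners at ωB97M-V/def2-TZVP//B3LYP-D3(BJ)/def2-SVP in the gas phase.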